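Notes to self: one pair of starting structures, `Cl[c:1]1[cH:5][cH:7][cH:3]o1` and `[CH2:8]=[CH:6]C(=O)OC`, and four paths out of it. In the five-membered ring, C1 carries the chlorine and C3 is the other carbon next to the oxygen. C5 is bonded to C1, C7 is bonded to C3, and C5 and C7 are bonded to each other. In the other molecule, C6 carries the ester group and C8 is the methylene end.

The fork comes down to how the two ends pair up. On the meta paths, C1-C8 forms and C3-C6 forms. On the ortho paths, C1-C6 forms and C3-C8 forms. Each pairing then goes by two names, endo and exo, with identical bond changes and products that differ in their drawn stereocentres. Endo meta ends at `COC(=O)[C@@H]1C[C@]2(Cl)C=C[C@H]1O2`, exo ortho at `COC(=O)[C@@H]1C[C@H]2C=C[C@]1(Cl)O2`, exo meta at `COC(=O)[C@@H]1C[C@@]2(Cl)C=C[C@@H]1O2` and endo ortho at `COC(=O)[C@H]1C[C@H]2C=C[C@]1(Cl)O2`.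

The remaining bonds change the same way on every path. C5-C7 rises to a double bond. C1-C5 drops to a single bond, C7-C3 drops to a single bond, and C6-C8 drops to a single bond. At each transition state the reacting atoms form a ring of six atoms.

Open questions for later me: how far has each new bond come on each path? What barrier does each path have? Does the pairing or the endo and exo name separate the barriers?

The charges are IAO charges and the bond orders are of Wiberg's kind, in the IAO basis, at B3LYP-D3(BJ)/def2-SVP.

Take endo meta: C1-C8 stands at 52% of its change in bond order at the transition state of the endo meta path, and C3-C6 stands at 35% of its change in bond order. Its saddle point has C1 with a charge of 0.17 e and C8 with a charge of -0.26 e.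

Exo ortho pairs the ends the other way: C1-C6 stands at 32% of its change in bond order at the transition state of the exo ortho path, and C3-C8 stands at 55% of its change in bond order. Its saddle point has C1 with a charge of 0.16 e and C8 with a charge of -0.26 e.

Back to the meta pairing with exo meta: C1-C8 stands at 52% of its change in bond order at the transition state of the exo meta path, and C3-C6 stands at 36% of its change in bond order. Here the saddle point has C1 with a charge of 0.17 e and C8 with a charge of -0.26 e.

Endo ortho comes next: C1-C6 stands at 31% of its change in bond order at the transition state of the endo ortho path, and C3-C8 stands at 55% of its change in bond order. This saddle point has C1 with a charge of 0.16 e and C8 with a charge of -0.25 e.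

Now the energies. Barriers are counted from the separated molecules; unless something else is named they are given in electronic energy, in the gas phase, at ωB97M-V/def2-TZVP//B3LYP-D3(BJ)/def2-SVP. In rising order of the barrier in electronic energy above the separated molecules at ωB97M-V/def2-TZVP//B3LYP-D3(BJ)/def2-SVP in the gas phase: the endo ortho path, 16.8 kcal/mol, and the endo meta path, 17.0 kcal/mol, about the same; the exo ortho path, 18.6 kcal/mol, and the exo meta path, 18.7 kcal/mol, about the same.

Take the two endo paths side by side: the barrier in electronic energy above the separated molecules at ωB97M-V/def2-TZVP//B3LYP-D3(BJ)/def2-SVP in the gas phase of the endo meta path and that of the endo ortho path lie 0.2 kcal/mol apart, which counts as about the same. The endo ortho path and the endo meta path lie too close to name a winner.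

Now the exo paths, each set against endo ortho. For the ortho pairing, the barrier in electronic energy above the separated molecules at ωB97M-V/def2-TZVP//B3LYP-D3(BJ)/def2-SVP in the gas phase of the exo ortho path lies 1.8 kcal/mol above that of the endo ortho path. For the meta pairing, the barrier in electronic energy above the separated molecules at ωB97M-V/def2-TZVP//B3LYP-D3(BJ)/def2-SVP in the gas phase of the exo meta path lies 1.9 kcal/mol above that of the endo ortho path. The four paths have a range of 1.9 kcal/mol between the lowest and the highest value of the barrier in electronic energy above the separated molecules at ωB97M-V/def2-TZVP//B3LYP-D3(BJ)/def2-SVP in the gas phase in the series.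

What about the products? Endo meta comes to a reaction energy of -17.9 kcal/mol in electronic energy between the separate, relaxed molecules of the two sides at ωB97M-V/def2-TZVP//B3LYP-D3(BJ)/def2-SVP in the gas phase on the endo meta path. Exo ortho comes to a reaction energy of -16.0 kcal/mol in electronic energy between the separate, relaxed molecules of the two sides at ωB97M-V/def2-TZVP//B3LYP-D3(BJ)/def2-SVP in the gas phase on the exo ortho path. Exo meta comes to a reaction energy of -17.2 kcal/mol in electronic energy between the separate, relaxed molecules of the two sides at ωB97M-V/def2-TZVP//B3LYP-D3(BJ)/def2-SVP in the gas phase on the exo meta path. Endo ortho comes to a reaction energy of -17.0 kcal/mol in electronic energy between the separate, relaxed molecules of the two sides at ωB97M-V/def2-TZVP//B3LYP-D3(BJ)/def2-SVP in the gas phase on the endo ortho path.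

Back to the transition states, one question at a time. Which new bond has come further on the ortho paths? At the transition state of the endo ortho path, C1-C6 is less advanced than C3-C8, and at the transition state of the exo ortho path, C1-C6 is less advanced than C3-C8. And where along the path do the saddle points stand? The transition state is central in all four paths.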